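Look at the two molecules as drawn before you think of any energy. The azide `CC[N:1]=[N+:4]=[N-:3]` carries an ethyl group on N1, while N3 is the free end of the three-nitrogen chain and N4 sits between them. The alkene `[CH2:8]=[C:6](C)[N+](=O)[O-]` has a methyl group and a nitro group on C6, and C8 is a plain methylene end. What has to happen? N1-C6 forms and N3-C8 forms, and the product `CC[N:1]1[N:4]=[N:3][CH2:8][C@@:6]1(C)[N+](=O)[O-]` is a ring of five atoms with C6 as a carbon bearing four non-hydrogen neighbours.

How high would you set the climb from the structures alone? The forecaster reasoned that the nitro group would speed the addition relative to a plain alkene. It reasoned that the groups on C6 and N1 would push the barrier back up. The forecaster argued that the azide would have to bend a good deal on the way to the saddle point, and it expected such additions to be slow among dipoles. For the reaction energy the forecaster thought that trading two pi bonds for two sigma bonds should pay. It expected the payoff to be limited, since the azide would give up its delocalisation and the ring would hold a weak nitrogen-nitrogen single bond.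

Now you need a convention: barriers are counted from the separated molecules; unless something else is named they are given in electronic energy, in the gas phase, at ωB97M-V/def2-TZVP//B3LYP-D3(BJ)/def2-SVP. With that fixed, the saddle point stands for a 16.4 kcal/mol barrier in electronic energy above the separated molecules at ωB97M-V/def2-TZVP//B3LYP-D3(BJ)/def2-SVP in the gas phase. On the height of the climb, the blind forecast of 20.0 kcal/mol for the barrier in electronic energy above the separated molecules at ωB97M-V/def2-TZVP//B3LYP-D3(BJ)/def2-SVP in the gas phase was 3.6 kcal/mol too high. The blind forecast of -21.0 kcal/mol for the reaction energy in electronic energy between the separate, relaxed molecules of the two sides at ωB97M-V/def2-TZVP//B3LYP-D3(BJ)/def2-SVP in the gas phase was 10.7 kcal/mol too high.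

From where else can you count? The two partners form a complex on their way in, and from there the calculation finds a 22.7 kcal/mol barrier in electronic energy above the complex of the two partners at ωB97M-V/def2-TZVP//B3LYP-D3(BJ)/def2-SVP in the gas phase.

What do other levels make of the same geometries? Side by side, on the geometries optimised at B3LYP-D3(BJ)/def2-SVP, the saddle point's and those of the minima on both sides, the barrier in electronic energy above the separated molecules in the gas phase comes to 9.5 kcal/mol at B3LYP-D3(BJ)/def2-SVP, 14.3 kcal/mol at M06-2X/6-311+G(d,p), 13.6 kcal/mol at PBE0-D3(BJ)/def2-TZVP, 15.5 kcal/mol at ωB97X-D/6-311+G(d,p) and 16.4 kcal/mol at ωB97M-V/def2-TZVP. You can also quote each one as a shift against the level of the geometry. For one of them, set against B3LYP-D3(BJ)/def2-SVP, PBE0-D3(BJ)/def2-TZVP//B3LYP-D3(BJ)/def2-SVP raises the barrier, counted from the separated molecules, by 4.1 kcal/mol, both in electronic energy in the gas phase. For another, set against B3LYP-D3(BJ)/def2-SVP, M06-2X/6-311+G(d,p)//B3LYP-D3(BJ)/def2-SVP raises the barrier, counted from the separated molecules, by 4.8 kcal/mol, both in electronic energy in the gas phase. And for a third, set against B3LYP-D3(BJ)/def2-SVP, ωB97X-D/6-311+G(d,p)//B3LYP-D3(BJ)/def2-SVP raises the barrier, counted from the separated molecules, by 6.0 kcal/mol, both in electronic energy in the gas phase.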